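`C[C@@H:4]1[C:1](=O)[C@H:6](C)[CH2:5]1`

Four ring bonds to track, C6-C1, C4-C5, C6-C5 and C4-C1, in this step: `C[C@@H:4]1[C:1](=O)[C@H:6](C)[CH2:5]1>>C[CH:6]=[CH2:5].C[CH:4]=[C:1]=O`. The steps classed with this one are steps that start from one molecule, taken from two public data sets and computed anew; they share one pattern of bonds with it: two carbon-carbon bonds break and two carbon-carbon single bonds become double bonds. Membership goes by the changing bonds and by which of them share an atom, not by what else the molecule bears; the largest member has 10 non-hydrogen atoms.

The reactant is a dimethyl-substituted cyclobutanone: one four-membered ring of C1, C4, C5 and C6, with C1 as the carbonyl carbon. Beyond the oxygen, C1 is bonded only to its two ring neighbours, C4 and C6. C4 and C6 each carry one methyl group and one hydrogen, and each is a stereocentre as drawn. C5 is the ring methylene, bonded to both of them. C6-C1 breaks and C4-C5 breaks; these two ring bonds sit on opposite sides of the ring and share no atom. C6-C5 rises to a double bond, and C4-C1 rises to a double bond. At the saddle point the reacting atoms form a ring of four atoms. One product is propene, its new double bond joining C6, which now bears the methyl group and one hydrogen, to C5, now a methylene end. The other is methylketene, in which C1 now has two double bonds, one to oxygen and one to C4, and C4 bears the methyl group and one hydrogen.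

Geometries from B3LYP-D3(BJ)/def2-SVP; on them electronic energies in the gas phase, barriers from the minimum at the reactant end of the path. From B3LYP/def2-SVP to B3LYP-D3(BJ)/def2-SVP this step's barrier goes from 50.3 kcal/mol to 50.1 kcal/mol: by -0.2 kcal/mol. In its class, 67 steps computed alike, the same change comes to -0.5 kcal/mol in the median and to between -1.0 kcal/mol and -0.1 kcal/mol in eight of ten: this step lies inside that span. In the median the class hardly moves, by -0.5 kcal/mol: what matters is the allowance; what carries over to a next step computed alike is the barrier at B3LYP/def2-SVP plus the class's median, with an allowance of 0.5 kcal/mol, as an estimate of the barrier at B3LYP-D3(BJ)/def2-SVP: of the steps counted, eight of ten or more bear that out. With nothing added this step's barriers at B3LYP/def2-SVP and at B3LYP-D3(BJ)/def2-SVP lie 0.2 kcal/mol apart; with the median added the sum reads 49.8 kcal/mol and misses by 0.3 kcal/mol: within the allowance; for this one step adding the median widens the miss. This step belongs to the 67 steps counted.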